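I start with the drawing: `C[C:7]#[N+:6][S-:4].CCC[C:1]#[N:2]>>CCC[c:1]1[s:4][n:6][c:7](C)[n:2]1`. C7 carries a methyl group and is triple-bonded to N6. N6 bears the positive charge, and S4, at the end of that chain, bears the negative one. In the other molecule C1 carries a propyl chain and is triple-bonded to N2. The product is a ring of five atoms, with the methyl group on C7 and the propyl chain on C1. Two bonds form: C7-N2 and S4-C1. The sulfur end of one molecule meets the carbon of the cyano group, and the carbon next to N6 meets the cyano nitrogen.

As drawn, from left to right, this step is a 1,3-dipolar cycloaddition of a nitrile sulfide to a cyano group.

The energies are what I cannot read off the drawing. How high is the barrier to this step? How much energy lies between the two sides? How far does each number differ from one level to the next? I commit to one set of structures: the saddle point and the minima on both sides were optimised at B3LYP-D3(BJ)/def2-SVP, and every other level here is a single point on those structures.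

The setting, unless another is named: electronic energy, B3LYP-D3(BJ)/def2-SVP, the gas phase, with a barrier measured from the separated molecules.

I begin with the level that produced the geometries. The calculation finds a barrier that comes to 3.8 kcal/mol in electronic energy above the separated molecules at B3LYP-D3(BJ)/def2-SVP in the gas phase. For the whole step I have a reaction energy that comes to -50.5 kcal/mol in electronic energy between the separate, relaxed molecules of the two sides at B3LYP-D3(BJ)/def2-SVP in the gas phase. That is my reference, and I move on.

Next I take the first single point. What does it make of the same saddle point? This single point returns a barrier that comes to 10.4 kcal/mol in electronic energy above the separated molecules at B3LYP/6-31G(d)//B3LYP-D3(BJ)/def2-SVP in the gas phase. And the two sides? Here I get a reaction energy that comes to -42.6 kcal/mol in electronic energy between the separate, relaxed molecules of the two sides at B3LYP/6-31G(d)//B3LYP-D3(BJ)/def2-SVP in the gas phase. How does this barrier stand against the one I began with? Set against B3LYP-D3(BJ)/def2-SVP, B3LYP/6-31G(d)//B3LYP-D3(BJ)/def2-SVP raises the barrier, counted from the separated molecules, by 6.6 kcal/mol; both barriers are in electronic energy in the gas phase.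

Now I change the functional and keep the basis set of the reference. The saddle point now comes out with a barrier that comes to 7.1 kcal/mol in electronic energy above the separated molecules at ωB97X-D/def2-SVP//B3LYP-D3(BJ)/def2-SVP in the gas phase. The two sides are separated by a reaction energy that comes to -55.4 kcal/mol in electronic energy between the separate, relaxed molecules of the two sides at ωB97X-D/def2-SVP//B3LYP-D3(BJ)/def2-SVP in the gas phase. Against my reference, the count is this. Set against B3LYP-D3(BJ)/def2-SVP, ωB97X-D/def2-SVP//B3LYP-D3(BJ)/def2-SVP raises the barrier, counted from the separated molecules, by 3.3 kcal/mol; both barriers are in electronic energy in the gas phase.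

One change remains. I hold that functional and change the basis set. At the saddle point I find a barrier that comes to 9.8 kcal/mol in electronic energy above the separated molecules at ωB97X-D/def2-TZVP//B3LYP-D3(BJ)/def2-SVP in the gas phase. Across the whole step I find a reaction energy that comes to -53.3 kcal/mol in electronic energy between the separate, relaxed molecules of the two sides at ωB97X-D/def2-TZVP//B3LYP-D3(BJ)/def2-SVP in the gas phase. Once more I set the barrier beside the one I began with. Set against B3LYP-D3(BJ)/def2-SVP, ωB97X-D/def2-TZVP//B3LYP-D3(BJ)/def2-SVP raises the barrier, counted from the separated molecules, by 6.0 kcal/mol; both barriers are in electronic energy in the gas phase.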